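Here is the step on the board, as drawn: `CC/[CH:5]=[N+:9](/C)[O-:4].C/[CH:8]=[N:7]/C>>CC[C@H:5]1[N:9](C)[O:4][N:7](C)[C@H:8]1C`. On the left, C5 carries an ethyl group and one hydrogen. Its double bond runs to N9, which holds the formal positive charge and bears a methyl group and the formally negative oxygen O4. In the other molecule, C8 carries a methyl group and one hydrogen, and its double bond runs to N7, which also bears a methyl group. On the right we read a five-membered ring made of C5, N9, O4, N7 and C8. Two bonds form, C5-C8 and O4-N7. C5-N9 and C8-N7 each drop to a single bond.

As drawn, from left to right, this step is a 1,3-dipolar cycloaddition of a nitrone to an imine. This way round is one of two ways in which these two partners could add; calculation alone does not settle which way such partners take in an experiment.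

The transition state we are looking at has the exo shape. How high is its barrier? And how many different numbers can we quote for that one saddle point, all of them correct? Then, what energy separates the two ends of the path?

We begin with a convention: unless something else is named, barriers are counted from the separated molecules and given in electronic energy, in the gas phase, at ωB97M-V/def2-TZVP//B3LYP-D3(BJ)/def2-SVP. On that footing, the saddle point carries a 31.7 kcal/mol barrier in electronic energy above the separated molecules at ωB97M-V/def2-TZVP//B3LYP-D3(BJ)/def2-SVP in the gas phase.

Now we walk from this bare electronic energy through the other kinds. Zero-point energy comes in next, and the calculation has a 33.4 kcal/mol barrier in electronic energy with zero-point energy above the separated molecules at ωB97M-V/def2-TZVP//B3LYP-D3(BJ)/def2-SVP in the gas phase. For enthalpy we write a 32.5 kcal/mol barrier in enthalpy above the separated molecules at ωB97M-V/def2-TZVP//B3LYP-D3(BJ)/def2-SVP in the gas phase.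

The free energy of activation is the difference in Gibbs free energy between the transition state and the separated reactants in their standard state. Its harmonic form comes to a 46.7 kcal/mol barrier in free energy (harmonic, 1 atm) above the separated molecules at ωB97M-V/def2-TZVP//B3LYP-D3(BJ)/def2-SVP in the gas phase. With the low modes treated after Grimme, we arrive at a 47.0 kcal/mol barrier in free energy (low modes after Grimme, 1 atm) above the separated molecules at ωB97M-V/def2-TZVP//B3LYP-D3(BJ)/def2-SVP in the gas phase.

Now we change the standard state. The harmonic treatment then stands at a 44.8 kcal/mol barrier in free energy (harmonic, 1 M) above the separated molecules at ωB97M-V/def2-TZVP//B3LYP-D3(BJ)/def2-SVP in the gas phase. The Grimme treatment stands at a 45.1 kcal/mol barrier in free energy (low modes after Grimme, 1 M) above the separated molecules at ωB97M-V/def2-TZVP//B3LYP-D3(BJ)/def2-SVP in the gas phase.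

Where does the step lead?

The path has a reaction energy of 14.2 kcal/mol in electronic energy between the minima at the two ends of the path at B3LYP-D3(BJ)/def2-SVP in the gas phase.

The step has a reaction energy of 8.9 kcal/mol in electronic energy between the minima at the two ends of the path at ωB97M-V/def2-TZVP//B3LYP-D3(BJ)/def2-SVP in the gas phase.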